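`[Ni:6]([CH2:3][CH2:4]c1c(cccc1)N/N=C1\CC[C@@H](C)n2c1ncc(c2=O)C(O)=O)(<-[P:5](C1CCCCC1)(C1CCCCC1)C1CCCCC1)[Br:2]>>[NiH:6]<-1([Br:2])(<-[CH2:3]=[CH:4]1c1c(cccc1)N/N=C1\CC[C@@H](C)n2c1ncc(C(O)=O)c2=O)<-[P:5](C1CCCCC1)(C1CCCCC1)C1CCCCC1`. Read it like any new scaffold, from the carboxylic acid at the far end. The acid sits on a pyrimidinone ring, which shares its ring nitrogen and a carbon with a second, partly saturated ring. That second ring carries a methyl group on its stereocentre and, beside the fusion, a hydrazone carbon. From the hydrazone carbon a nitrogen-nitrogen link runs out to a benzene ring, and the ring carbon beside that attachment carries C4. C4 holds H4 and leads on to C3, the methylene that sits on Ni6. In the starting complex Ni6 holds tricyclohexylphosphine and bromide. Though it is not drawn, at the start H4 and C4 are already held by Ni6, an agostic contact. What happens here is the loss of a beta hydrogen from a nickel alkyl to the metal. In the drawing Ni6-H4 forms while C4-H4 breaks; C4 joins Ni6 as part of the bound alkene. Structures and energies rest on OrbMol v2, a neural network potential. The complex was taken as a singlet throughout. This is one step of the cycle, from a complex taken as already formed. At the start C3 stands across Ni6 from P5, at the end the former H4 from Br2, and no rearranged form was examined.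

The forecaster had the drawing, the kind of step, the method and a note on the starting form, but no number. The forecaster reasoned that no ligand had to leave and that the carbon-hydrogen bond came already stretched, leaving only the small cost of turning a shared hydrogen into a true hydride. It took the phosphine as a strong donor that kept the metal rich enough to push electrons into the carbon-hydrogen antibonding orbital. It also judged that the phosphine's pull weakened the hold of the alkyl end and eased its slide to a side-on position, while bromide, a weak partner, suited the new hydride opposite it. With C4 benzylic, it reckoned the hydrogen easy to release and the growing alkene conjugated with the ring, a slight help, though the ortho hydrazone substituent added some crowding and twisted the ring. The remote heterocycle it counted a spectator. For compact first-row nickel it pictured a tight, early-to-middle saddle with the hydride nearly formed, and it placed the nickel-hydrogen distance there only slightly beyond that of an ordinary hydride.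

Now the calculation, going round the metal. At the start C4-H4 is 1.23 Å. Ni6-C4 is 2.09 Å at the start. At the start Ni6-C3 is 1.89 Å, at the saddle point 2.01 Å. How far has the hydrogen to travel? Ni6-H4 goes from 1.61 Å at the start to 1.44 Å at the saddle and to 1.43 Å at the end. And the chain that becomes the alkene? C3-C4 passes from 1.47 Å at the start to 1.40 Å in the transition structure and to 1.36 Å at the end. The two ligands tell the rest. Ni6-P5 is 2.20 Å at the saddle, against 2.26 Å at the start and 2.16 Å at the end. At the start Ni6-Br2 is 2.30 Å, at the saddle point 2.35 Å, at the end 2.39 Å. OrbMol v2 approximates ωB97M-V/def2-TZVPD, and a small network taught at this level on similar steps corrected its electronic energies. Zero-point energy is left out of the electronic energies, and a hydrogen moves in this step. What does all this cost? Counting starts at the starting form, in gas-phase electronic energy. The path climbs to a saddle point 2.4 kcal/mol above the start. The barrier is that of one starting conformer. The end minus the start comes to 0.1 kcal/mol, and the two count as level. Now the verdicts on the forecast. For the barrier the guess was 6.0 kcal/mol, 3.6 kcal/mol too high. In one direction, forward or back, the barrier is near the method's error. The guess of 1.48 Å for Ni6-H4 in the transition state came out 0.04 Å too long. No length is given for C4-H4 at the saddle point, where the method is less certain.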